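At the reactant end of the path there are two molecules, each with all its drawn bonds intact: the nitrone `C[C:3]1=[N+:7]([O-:5])CCC1` and the alkene `C/[CH:4]=[CH:8]\CC#N`. The full reaction, with its atom labels, is `C[C:3]1=[N+:7]([O-:5])CCC1.C/[CH:4]=[CH:8]\CC#N>>C[C@:3]12CCC[N:7]1[O:5][C@H:4](C)[C@@H:8]2CC#N`. As drawn, from left to right, this step is a 1,3-dipolar cycloaddition of a nitrone to an alkene.

I read the drawing the way I read any scheme, one partner at a time. The nitrone is a ring of five atoms. C3 carries a methyl group and is joined by a double bond to N7. N7 holds the formal plus charge, and its oxygen, O5, holds the formal minus charge. The three atoms C3, N7 and O5 are the working end of this molecule. On the alkene, C4 and C8 share the double bond; C4 carries a methyl group, and C8 carries a methylene group with a cyano group on it.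

Now read across the arrow. C3-C8 forms and O5-C4 forms, so two new bonds tie the partners into one molecule. C3-N7 drops to a single bond, and C8-C4 drops to a single bond. N7 keeps its bond to O5, and the formal charges are gone. The product carries two five-membered rings that share one bond. C3, C4 and C8 all appear as stereocentres in the drawing. The transition state followed here has the exo shape, with the methyl group on the alkene as the reference group.

What I want to know from here is plain: how the two new bonds are made, and what that costs. Two conventions for what comes next. Unless something else is named, an energy here is an electronic energy at B3LYP-D3(BJ)/def2-SVP in the gas phase and a barrier is counted from the complex of the two partners. By bond order is meant the Wiberg bond order in the IAO basis.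

Look at the pairs C3 and C8, O5 and C4. 49% of the way along the stretch of the path in which the bonds change, the electronic energy at B3LYP-D3(BJ)/def2-SVP in the gas phase lies 19.7 kcal/mol above the complex of the two partners; C3-C8 measures 2.26 Å (bond order 0.34), O5-C4 measures 2.05 Å (0.36). Where does the transition state lie? 53% of the stretch of the path in which the bonds change lies before the transition state. For anyone planning this reaction, the height of that point is the number to ask about. The calculation assigns the transition state a barrier of 19.9 kcal/mol in electronic energy above the complex of the two partners at B3LYP-D3(BJ)/def2-SVP in the gas phase. Right beside it stands a barrier of 22.3 kcal/mol in electronic energy above the complex of the two partners at ωB97M-V/def2-TZVP//B3LYP-D3(BJ)/def2-SVP in the gas phase.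

How far have the two new bonds come at the transition state? The two forming bonds have made 42% of their change in bond order at the transition state, on average: by that measure (under 40% early, over 60% late) it is central; where it lies on the way, in per cent of the stretch, is another measure. Do C3-C8 and O5-C4 change together or one after the other? Along the path O5-C4 and C3-C8 change together. C3-C8 reaches half of its change at 58% of the stretch of the path in which the bonds change, and O5-C4 reaches half of its change at 58% of that stretch. The path has a single stage.

Now look again at C3-C8 and O5-C4. 98% of the way along the stretch of the path in which the bonds change, the electronic energy at B3LYP-D3(BJ)/def2-SVP in the gas phase lies 6.1 kcal/mol below the complex of the two partners; C3-C8 measures 1.70 Å (bond order 0.89), O5-C4 measures 1.54 Å (0.87). At 98% of that stretch the path is not yet at its end: the energy there lies 6.8 kcal/mol above the minimum at the product end of the path. For the whole step the calculation gives a -12.9 kcal/mol reaction energy in electronic energy between the minima at the two ends of the path at B3LYP-D3(BJ)/def2-SVP in the gas phase.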